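What happens to the atoms in this step, and how high is its barrier?

Begin with the groups that sit on the reacting atoms in the structures as drawn: `C/[N:7]=[C:4](\C)[O:2][C:9](=O)C1CCC1>>C[N:7]([C:4](C)=[O:2])[C:9](=O)C1CCC1`. As drawn, from left to right, this step is a Mumm rearrangement.

On the left, N7 carries one methyl group and a double bond to C4. C4 carries a second methyl group and a single bond to O2, and O2 links C4 to C9. C9 is a carbonyl carbon: besides O2, it bears a doubly bonded oxygen that has no label and a cyclobutane ring, attached through one ring carbon. That ring has four carbon atoms. Trace the chain of the reactant and you find N7 and C9 three bonds apart: N7 to C4, C4 to O2, O2 to C9. Neither side carries a formal charge, and the two structures are isomers, with one molecule on each side of the arrow.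

Now the changes. The N7-C9 bond forms, and the O2-C9 bond breaks, so C9 leaves O2 for N7 and takes its carbonyl oxygen and its ring along. C4-O2 rises to a double bond, and C4-N7 drops to a single bond. No hydrogen changes its place. What is new in the product is an imide: N7 bears two carbonyl carbons, C4 and C9, and O2 has become the carbonyl oxygen on C4.

On geometries from B3LYP-D3(BJ)/def2-SVP throughout: electronic energies in the gas phase, with barriers from the reactant at its lowest located minimum. -2.4 kcal/mol: by so much this step's barrier moves from M06-2X/def2-TZVP, 21.5 kcal/mol, to ωB97M-V/def2-TZVP, 19.1 kcal/mol. The 96 steps of its class computed alike show -2.5 kcal/mol in the median for that change, eight of ten between -2.9 kcal/mol and -2.1 kcal/mol: this step lies inside that span. What to allow for on a next step of this class computed alike: 0.4 kcal/mol around the barrier at M06-2X/def2-TZVP with the class's median added, as in eight of ten or more of these steps. For this step the sum is 19.0 kcal/mol and the barrier at ωB97M-V/def2-TZVP 19.1 kcal/mol: 0.1 kcal/mol apart, within the allowance; with nothing added the two barriers lie 2.4 kcal/mol apart; this step is one of the 96 steps counted.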